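I start with the drawn reaction, and I go one step at a time: `C[C:9](=O)[NH2:2].N/[N:3]=[CH:1]\N>>C[C:9](=O)[N:3](N)[CH:1](N)[NH2:2]`. The forecaster thought first of a four-membered ring with poor orbital overlap. I stop there and read the structures for myself. Partner A is `N/[CH:1]=[N:3]\N`, which bears C1 and N3, and partner B is `C[C:9]([NH2:2])=O`, which bears N2 and C9. In partner A, C1 carries an amino group and a hydrogen and is double-bonded to N3. N3 carries an amino group of its own. In partner B, C9 carries a methyl group and an oxygen and is bonded to N2, which has two hydrogens. I compare the two sides and commit to the bookkeeping. N2-C1 forms. C9-N3 forms. C9-N2 breaks. C1-N3 drops to a single bond. The atoms C9, N3, C1 and N2 are the reacting atoms, and at the transition state they form a ring of four atoms.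

Now I follow the forecaster's line of thought. The forecaster judged the amide bond to be stabilised. It reasoned that breaking such a bond would add to the barrier. It reasoned that the carbon C1 would be deactivated towards attack. That should add to the barrier as well. The forecaster guessed a single number for the barrier from these three costs.

Next come the bonds. It reasoned that the nitrogen of the double bond would attack the carbonyl carbon first. It reasoned that N2 would be a weak nucleophile because its lone pair would be delocalised into the carbonyl. The forecaster expected N2-C1 to form reluctantly. It pictured C9-N2 as moderately stretched while N2-C1 was still forming. It guessed a length for each of these two bonds. The forecaster concluded that the transition state would sit around the middle of the path.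

That closes the forecast. I keep its items apart and take the calculation one thing at a time.

I go to the saddle point. The calculation finds a single imaginary frequency of 433i cm-1. The path has a single stage. What does the mode move? N2-C1 makes up 77% of the stretching of the three forming and breaking bonds in the imaginary mode. C9-N2 makes up 15% of the stretching of the three forming and breaking bonds in the imaginary mode. C9-N3 makes up 8% of the stretching of the three forming and breaking bonds in the imaginary mode. I commit to that and turn to the lengths.

I begin with the new bond to N2. The optimised structure has N2-C1 measuring 1.88 Å at the transition state. The forecast of 1.75 Å for N2-C1 came out 0.13 Å too short, which counts as a hit. I look along the path and find N2-C1 measuring 1.46 Å at the product end of the path.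

Now the bond that breaks. My starting point is C9-N2 measuring 1.35 Å at the reactant end of the path. The saddle point has C9-N2 measuring 1.63 Å at the transition state. The forecast of 1.85 Å for C9-N2 came out 0.22 Å too long.

One bond remains. Here I find C9-N3 measuring 1.62 Å, and then C9-N3 measuring 1.38 Å at the product end of the path. C9-N3 at the transition state, 1.62 Å, and C9-N2, 1.63 Å, are about the same.

Now the energy. Unless something else is named, an energy here is an electronic energy at M06-2X/def2-TZVP on geometries from B3LYP-D3(BJ)/def2-SVP in the gas phase, and a barrier is counted from the complex of the two partners. I want the parts of the climb before the climb itself. What does each partner pay to reach its saddle-point geometry? The electronic distortion energy of partner B at B3LYP-D3(BJ)/def2-SVP in the gas phase, 44.0 kcal/mol, is larger than that of partner A, 19.1 kcal/mol. Against that stands an electronic interaction energy of -28.1 kcal/mol between the two distorted partners at the transition state at B3LYP-D3(BJ)/def2-SVP in the gas phase.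

How do the two ends of the path compare? The calculation gives a 2.1 kcal/mol reaction energy in electronic energy between the minima at the two ends of the path at M06-2X/def2-TZVP//B3LYP-D3(BJ)/def2-SVP in the gas phase.

How high is the climb? From the separated molecules I get a 35.1 kcal/mol barrier in electronic energy above the separated molecules at B3LYP-D3(BJ)/def2-SVP in the gas phase. From the complex, the computed result is a 47.9 kcal/mol barrier in electronic energy above the complex of the two partners at M06-2X/def2-TZVP//B3LYP-D3(BJ)/def2-SVP in the gas phase. The blind forecast of 45.0 kcal/mol for the barrier in electronic energy above the complex of the two partners at M06-2X/def2-TZVP//B3LYP-D3(BJ)/def2-SVP in the gas phase came out 2.9 kcal/mol too low.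

One question is left: the look of the transition state. Charges are IAO charges and bond orders are Wiberg bond orders in the IAO basis, at B3LYP-D3(BJ)/def2-SVP. I take the orbitals and the charge flow before the bonds. The gap from the HOMO of partner B to the LUMO of partner A at B3LYP-D3(BJ)/def2-SVP, 7.7 eV, is larger than the gap from the HOMO of partner A to the LUMO of partner B at B3LYP-D3(BJ)/def2-SVP, 6.3 eV. Partner A has given up 0.22 e of charge at the transition state, and partner B has taken up 0.22 e of charge at the transition state.

Now the bonds, one by one. I read an N2-C1 bond order of 0.49 at the transition state, a C9-N3 bond order of 0.72 and a C9-N2 bond order of 0.72. For the drawn double bond I read a C1-N3 bond order of 1.12.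

How far has each bond come? N2-C1 has covered 49% of the way to its product bond order. C9-N3 has covered 61% of the way to its product bond order. C9-N2 has covered 44% of the way to its product bond order. I put the three on one scale. On average the three forming and breaking bonds stand at 51% of their change in bond order, and the calculation adds a synchronicity of 0.91 at the transition state. The blind forecast that the transition state would be central holds: the transition state is central.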